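The bonds that have to break in `FC(F)(F)[C:4]1=[C:9](c2ccccn2)[CH2:2][N:8]=[N:5][CH2:3]1>>FC(F)(F)[C:4]([C:9](c1ccccn1)=[CH2:2])=[CH2:3].[N:8]#[N:5]` are C2-N8 and C3-N5. As drawn, from left to right, this step is a retro-Diels-Alder loss of dinitrogen from a 3,6-dihydropyridazine to a diene. The reactant `FC(F)(F)[C:4]1=[C:9](c2ccccn2)[CH2:2][N:8]=[N:5][CH2:3]1` is a six-membered ring of four carbon atoms and two adjacent nitrogen atoms, and a double bond joins the two nitrogens. Round the ring, N8 is bonded to C2, C2 to C9, C9 by a double bond to C4, C4 to C3, and C3 to N5. C2 and C3 are methylene carbons, each carrying two hydrogen atoms. C4 bears the trifluoromethyl group. C9 bears a pyridine ring, attached through the ring carbon adjacent to the pyridine nitrogen. The product side holds two separate molecules: the open-chain diene `[CH2:2]=[C:9]([C:4](=[CH2:3])C(F)(F)F)c1ccccn1` and dinitrogen `[N:8]#[N:5]`, which consists of N5 and N8. Every bond that is new on the product side joins two atoms already bonded in the reactant. In the diene, C2-C9 rises to a double bond, with C2 as a methylene end. C4-C3 rises to a double bond, with C3 as the other methylene end. C9-C4 drops to a single bond and forms the link between the two new double bonds. N5-N8 rises to a triple bond. The loss of C2-N8 and C3-N5 opens the ring at the two carbon-nitrogen links and leaves neither nitrogen attached to carbon. The energies are electronic, in the gas phase; by reaction energy is meant the difference between the separate, relaxed molecules of the two sides; one set of geometries, optimised at B3LYP-D3(BJ)/def2-SVP, serves both levels. This step's reaction energy reads -35.7 kcal/mol at M06-2X/def2-TZVP and -35.0 kcal/mol at ωB97M-V/def2-TZVP, a shift of +0.7 kcal/mol. Over 345 counted steps of this class, the shift has its median at +1.1 kcal/mol; +0.6 kcal/mol to +1.8 kcal/mol holds eight of ten; among those counted, this step lies inside that span. On a further step of the class, the reaction energy at ωB97M-V/def2-TZVP is estimated as the one at M06-2X/def2-TZVP plus 1.1 kcal/mol, give or take 0.7 kcal/mol (how far the span above reaches from its median); it is the shift's spread that the margin measures: how near either level comes to the true value is another matter. On this step: -35.7 kcal/mol plus 1.1 kcal/mol gives -34.6 kcal/mol; the value computed at ωB97M-V/def2-TZVP is -35.0 kcal/mol; 0.4 kcal/mol apart, inside the margin.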